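Can you take me through these two reactions, atom by atom, and then through what the calculation finds for them?

Take the first reaction, `[H]/[N:12]=[C:2]1/CC[CH2:6][CH2:14][O:4]1>>C1C[C@H:6]([CH3:14])[NH:12][C:2]1=[O:4]`. N12 is an imine nitrogen: it carries one hydrogen and stands doubly bonded to C2. C2 is a ring carbon with three heavy neighbours: N12 outside the ring, O4 inside it, and a ring methylene. O4 is the ring oxygen, joined to C2 on one side and to C14 on the other. C14 is a ring methylene bonded to O4 and to C6. C6 is the ring methylene beside it, and H6 is one of the two hydrogens on C6. The ring as drawn has six members, five carbons and one oxygen.

Now the second reaction, `C=[C:7]([N:3]=[C:5](C)C)[CH:13]=O>>C=[C:7]1[N:3]([CH:13]=O)[C:5]1(C)C`. C7 is an alkene carbon: it bears a terminal methylene by a double bond and has two other neighbours, N3 and C13. C13 is the aldehyde carbon, the centre of a formyl group standing on C7 at the start. N3 is an imine nitrogen, joined by a single bond to C7 and by a double bond to C5. C5 is the imine carbon and bears two methyl groups. The molecule as drawn is an open chain with no ring.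

Go back to the six-membered ring and follow its atoms. C6-H6 breaks and C14-H6 forms, which carries H6 from one ring carbon to its neighbour. C14-O4 breaks, which opens the ring at the oxygen. N12-C6 forms, which closes a new ring through the nitrogen. N12-C2 drops to a single bond, and C2-O4 rises to a double bond. The product is a cyclic amide whose ring has five members, four carbons and one nitrogen. In it C2 is a carbonyl carbon, N12 is a ring nitrogen that bears a hydrogen, and C14, with the former H6 on it, is a methyl group on C6. The reacting atoms at the transition state form a ring of six atoms.

In the open chain, the formyl group is what travels. C7-C13 breaks and C13-N3 forms, which carries that group from carbon to nitrogen. C7-C5 forms, which closes a three-membered ring of C7, N3 and C5. C5-N3 drops to a single bond. The product has one nitrogen in its small ring, the methylene still doubly bonded to C7, the two methyl groups on C5 and the formyl group on N3. The reacting atoms at the transition state form a ring of four atoms.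

Set the two drawings next to each other. Both start from an imine nitrogen, and both end with that nitrogen in a ring and bonded to a carbonyl carbon. The first reaction opens one ring and closes another, while the second starts from a chain and closes a ring. The group on the move is a hydrogen atom in the first reaction and a formyl group in the second. Seen against that moving hydrogen and that moving formyl group, one or more of the bonds that form or break in the first reaction end at a hydrogen atom, in the second reaction none does; both start from one molecule and end as one; the two are paired because their electronic barriers lie within 5.0 kcal/mol, their heavy atoms within three, they share no molecule and are not of one class.

All barriers here stand at ωB97M-V/def2-TZVP on geometries from B3LYP-D3(BJ)/def2-SVP in the gas phase; each barrier is counted from the minimum at the reactant end of the path. Temperature 298.15 K; zero-point and thermal terms from a frequency calculation at B3LYP-D3(BJ)/def2-SVP.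

The first reaction's barrier in kcal/mol: electronic energy 83.1; with zero-point energy 78.1; enthalpy 78.3; free energy (harmonic, 1 atm) 78.4; free energy (low modes after Grimme, 1 M) 78.2.

For the second reaction, in kcal/mol: 83.4 in electronic energy, 81.3 with zero-point energy, 81.0 as an enthalpy, 82.0 as a free energy (harmonic, 1 atm), 81.9 as a free energy (low modes after Grimme, 1 M).

A move of the standard state from 1 atm to 1 M changes neither free-energy barrier: one species goes in and one saddle point comes out in each reaction. The low modes' treatment after Grimme moves the first reaction's barrier by -0.2 and the second's by -0.1 kcal/mol in the last step, apart from the standard state.

The two barriers, within 1.0 kcal/mol of each other in electronic energy, lie 3.7 kcal/mol apart in free energy (low modes after Grimme, 1 M), the second reaction's the higher. Zero-point energy changes the first reaction's barrier less the second's by -2.9, the step to enthalpy by +0.5, the step to free energy by -0.9 and the last step by -0.1 kcal/mol: -3.4 kcal/mol in all, from -0.3 kcal/mol in electronic energy to -3.7 kcal/mol in free energy (low modes after Grimme, 1 M); a plus raises the first reaction's barrier against the second's. Of the four steps zero-point energy moves the gap most; in 74 of every 100 pairs of this kind (a hydrogen at the changing bonds in one reaction alone; both from one molecule to one) chosen as this one is, computed alike, in which one step leads at all, the same step leads. With zero-point energy the first reaction's barrier changes by -5.0 and the second reaction's by -2.1 kcal/mol: the lower step is the first reaction's.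

C6-H6, the bond that breaks at the ring methylene, sits right beside C14, the carbon that takes up H6.

As drawn, the first reaction starts with nine bonds to hydrogen, the second with nine. Above 2,500 cm-1 the first reaction has nine modes in the reactant and eight at the saddle point, the second nine and nine; in both the first count equals the number of bonds to hydrogen atoms; C6-H6, the one bond to hydrogen that breaks in the first reaction, stands beside one such mode that is missing at its saddle point; the second reaction has no bond to hydrogen that breaks and keeps every such mode. The first reaction's zero-point step has -3.6 from the modes above 2,500 cm-1 and -1.4 kcal/mol from all other modes together, the second's +0.1 and -2.2 kcal/mol: the part of the modes above 2,500 cm-1 is the lower in the first reaction. As in 79 of 100 pairs of this kind, the reaction with a hydrogen among the atoms whose bonds form or break has the lower zero-point step; this share is counted over all pairs of the kind, and asks only which zero-point step is the lower. The modes above 2,500 cm-1 are the stretches of the bonds to hydrogen; in the first reaction the hydrogen whose bond breaks has no such stretch at the saddle point, and that stretch's zero-point energy comes off the barrier; of the gap of 3.7 kcal/mol that the modes above 2,500 cm-1 put between the two zero-point steps, all other modes together close 0.8 kcal/mol again.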